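In `O=c1o[cH:2][c:9](C(F)(F)F)[cH:1][cH:4]1.CO[C:8]#[CH:7]>>CO[C:8]1=[CH:7][C@@H:2]2OC(=O)[C@H:4]1[CH:1]=[C:9]2C(F)(F)F`, a trifluoromethyl group sits on C9 of the ring, between C2 and C1, and a methoxy group sits on C8 of the triple bond, whose other carbon, C7, carries a hydrogen. The step drawn here, read from left to right, is a Diels-Alder reaction of a 2-pyrone with an alkyne.

What are the two molecules on the left? The pyrone is a six-membered ring of five carbons and one oxygen, with a carbonyl group on the carbon beside that oxygen. C2 stands on the other side of the ring oxygen and carries a hydrogen; C4 stands next to the carbonyl carbon and carries a hydrogen too. In the alkyne, the oxygen links a methyl group to C8.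

What is new on the right? C4-C8 forms and C2-C7 forms, and no bond between two atoms is lost. The methoxy-bearing C8 is bonded to C4, beside the carbonyl carbon, and C7 to C2, beside the ring oxygen.

What becomes of the bonds already present? Written with alternating bonds, the pyrone has double bonds at C9-C2 and C4-C1 and a single bond at C1-C9. C9-C2 drops to a single bond, C4-C1 drops to a single bond, and C1-C9 rises to a double bond. The triple bond C8-C7 is a double bond in the product.

What does the product look like at the reacting atoms? C2 holds its hydrogen, the ring oxygen, C9 and C7; C4 holds its hydrogen, the carbonyl carbon, C1 and C8. These two saturated carbons are the bridgeheads of a bridged bicycle, joined by three two-atom bridges: C7 with C8, C9 with C1, and the ring oxygen with the carbonyl carbon.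

A reaction energy is the difference between the separate, relaxed molecules of the two sides; the two levels differ in how the energy is computed, not in the structures: the geometries are those of B3LYP-D3(BJ)/def2-SVP; the comparison is of electronic energies in the gas phase.

This step's reaction energy is -46.4 kcal/mol at M06-2X/def2-TZVP and -51.7 kcal/mol at ωB97M-V/def2-TZVP: the reaction energy shifts by -5.3 kcal/mol.

Within the class, over 389 counted steps, the same change of level shifts the reaction energy by -4.9 kcal/mol in the median, by -5.9 kcal/mol to -4.3 kcal/mol in eight of ten; this step, one of those counted, lies inside that span.

As to a further step of the class, take 4.9 kcal/mol off its reaction energy at M06-2X/def2-TZVP to estimate the one at ωB97M-V/def2-TZVP, give or take 1.0 kcal/mol, as far as that span reaches from the median; it is the shift's spread that the margin measures: how near either level comes to the true value is another matter.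

On this step: -46.4 kcal/mol less 4.9 kcal/mol gives -51.3 kcal/mol, where ωB97M-V/def2-TZVP gives -51.7 kcal/mol, a gap of 0.4 kcal/mol, inside the margin.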